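How much energy does this one step ask for? Here is the drawing: `C1C[N:8](CC=C)CC([C@H]1CNc1c2ccc(Cl)cc2ncc1)(C)C.C[CH2:7][Br:9]>>C=CC[N@+:8]1([CH2:7]C)CC[C@H](CNc2ccnc3cc(Cl)ccc23)C(C)(C)C1.[Br-:9]`. The step is a halide displacement at carbon by a tertiary amine.

I read the substrate. It holds a six-membered ring with one nitrogen in it. N8 is that nitrogen, and it also carries an allyl group. One ring neighbour of N8 is a methylene joined to a carbon bearing two methyl groups. The bromoethane is simpler: C7 carries a methyl group, two hydrogens and Br9. In the product N8 carries four carbons, and Br9 stands alone as bromide. So N8-C7 forms and C7-Br9 breaks. Those are the two bonds that change. The chlorine-bearing ring system and its amine chain stay as drawn.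

Now I set the pictures side by side. How long is the breaking bond in the reactant? The bromoethane has C7-Br9 of length 1.95 Å in the path's first minimum. And how do both bonds look at the saddle point? I find N8-C7 measuring 1.99 Å and C7-Br9 at 2.56 Å at the transition state. The product has N8-C7 at 1.52 Å at the path's product end.

Lengths give me distances. I want a measure of the bonding itself. A word on terms: the charges and the Wiberg bond orders are those of GFN2-xTB. What remains of the old bond, and what exists of the new one? At the saddle point I read a bond order of 0.37 for N8-C7 at the saddle point and a bond order of 0.50 for C7-Br9.

Which partner gives electrons? In the calculation, the substrate has given up charge at the saddle point. On the other side, the bromoethane has taken up charge at the transition state.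

Now back to my opening question. The origin of the structures and energies is the neural network potential OrbMol v2. For the figure I need next, gas-phase electronic energy is meant, counted from the partners' complex, unless said otherwise. I commit to the answer: this step asks for a barrier that comes to 32.3 kcal/mol. The path was followed from one starting conformer. The potential stands in for ωB97M-V/def2-TZVPD.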